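`C=[C:7]=[C:2](O)[CH:8](N)[OH:3]`

The bonds of this step change within a ring of four atoms at the saddle point: O3, C8, C2 and C7. In the reactant `C=[C:7]=[C:2](O)[CH:8](N)[OH:3]` the hydroxyl oxygen O3 stands on C8, which also carries the amino group. C8 is joined to C2, the hydroxyl-bearing carbon of the allene, and C2 is doubly bonded to the central allene carbon C7. In the product `C=[C:7]([OH:3])/[C:2](O)=[CH:8]/N` the same oxygen stands on C7. Read from the drawn structures, C7-O3 forms and C8-O3 breaks. C2-C7 drops to a single bond. C2-C8 rises to a double bond. The terminal methylene group keeps its double bond to C7 throughout, so the hydroxyl group has moved along a chain of three carbon atoms and the allene has become a diene that bears two hydroxyl groups and an amino group.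

The saddle point and the minima on both sides of it were optimised at B3LYP-D3(BJ)/def2-SVP; all other levels discussed here are single points on those structures. What remains open is a matter of numbers. How high is the barrier of this hydroxyl shift? How does that number differ when another level evaluates the same structures? Which part does the dispersion term have in it?

A convention comes before any energy: the level is B3LYP-D3(BJ)/def2-SVP in the gas phase and the energies are given in electronic energy, unless something else is named; a barrier is counted from the minimum at the reactant end of the path.

The dispersion term is taken up at the outset, with the basis set left as it is: at B3LYP-D3(BJ)/def2-SVP, in electronic energy, the D3(BJ) dispersion term moves the barrier, counted from the minimum at the reactant end of the path, by 0.4 kcal/mol, which counts as about the same. Next comes the first of the two levels with the triple-zeta basis set, where in electronic energy in the gas phase, the change from B3LYP-D3(BJ)/def2-SVP to M06-2X/def2-TZVP//B3LYP-D3(BJ)/def2-SVP raises the barrier, counted from the minimum at the reactant end of the path, by 8.4 kcal/mol. For the other one, in electronic energy in the gas phase, the change from B3LYP-D3(BJ)/def2-SVP to ωB97M-V/def2-TZVP//B3LYP-D3(BJ)/def2-SVP raises the barrier, counted from the minimum at the reactant end of the path, by 4.7 kcal/mol.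

With the shifts stated, the barriers themselves can be set side by side in one sequence: the barrier in electronic energy above the minimum at the reactant end of the path in the gas phase, always with the saddle point and the minima on both sides as optimised at B3LYP-D3(BJ)/def2-SVP, comes to 47.2 kcal/mol at B3LYP-D3(BJ)/def2-SVP, 47.7 kcal/mol at B3LYP/def2-SVP, 55.6 kcal/mol at M06-2X/def2-TZVP and 51.9 kcal/mol at ωB97M-V/def2-TZVP.

The reaction energies belong to a separate question, namely where the product minimum lies relative to the reactant minimum. At the geometry's own level the calculation finds a reaction energy in electronic energy between the minima at the two ends of the path at B3LYP-D3(BJ)/def2-SVP in the gas phase that comes to -26.8 kcal/mol. With the dispersion term left out, the result is a reaction energy in electronic energy between the minima at the two ends of the path at B3LYP/def2-SVP//B3LYP-D3(BJ)/def2-SVP in the gas phase that comes to -26.3 kcal/mol. The single points of the third level yield a reaction energy in electronic energy between the minima at the two ends of the path at M06-2X/def2-TZVP//B3LYP-D3(BJ)/def2-SVP in the gas phase that comes to -24.3 kcal/mol. The remaining level completes the series with a reaction energy in electronic energy between the minima at the two ends of the path at ωB97M-V/def2-TZVP//B3LYP-D3(BJ)/def2-SVP in the gas phase that comes to -23.4 kcal/mol.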